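Bonds to make and break in `COCC[C:1]#[CH:2].C[S:3][OH:4]>>COCC/[CH:1]=[CH:2]/[S@:3](C)=[O:4]`: C1-H4 and C2-S3 form, O4-H4 breaks. The step drawn here, read from left to right, is a syn addition of a sulfenic acid to an alkyne over five centres, giving the vinyl sulfoxide. The alkyne is a terminal one: C2 is the end carbon and carries one hydrogen, and C1 carries a two-carbon chain that ends in a methoxy group. The sulfenic acid has S3 bonded to a methyl group and to O4, and O4 holds H4. C1-C2, drawn triple in the alkyne, is drawn double in the vinyl sulfoxide. C1 now bears the former H4 and the chain; C2 bears its hydrogen and S3, and the chain and S3 are drawn trans across that double bond. S3 is a drawn stereocentre holding the methyl group, C2 and O4, which is doubly bonded to it and has no hydrogen left. The geometries come from B3LYP-D3(BJ)/def2-SVP; the barriers, electronic energies in the gas phase, count from the separated molecules. This step's barrier reads 10.1 kcal/mol at B3LYP-D3(BJ)/def2-SVP and 15.7 kcal/mol at ωB97M-V/def2-TZVP, a move by +5.6 kcal/mol. Eight of ten of the 338 steps of its class computed alike show a move between +5.4 kcal/mol and +6.8 kcal/mol, with a median of +6.1 kcal/mol: this step lies inside that span. What carries over to a next step computed alike is the barrier at B3LYP-D3(BJ)/def2-SVP plus the class's median, with an allowance of 0.7 kcal/mol, as an estimate of the barrier at ωB97M-V/def2-TZVP: of the steps counted, eight of ten or more bear that out. Left as it stands, this step's 10.1 kcal/mol at B3LYP-D3(BJ)/def2-SVP lies 5.6 kcal/mol from its barrier at ωB97M-V/def2-TZVP; the class's median added gives a sum of 16.2 kcal/mol, 0.5 kcal/mol away: within the allowance. This step is one of the 338 steps counted.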